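Question: for the ring closure `CC[C:8]#[N+:5][N-:6]C.C[C:2]#[CH:4]>>CC[c:8]1[n:5][n:6](C)[c:2](C)[cH:4]1`, follow the path from the reactant end to the product end and say where the transition state lies and how high the barrier is.

Answer. Start with what sits on the reacting atoms. In `CC[C:8]#[N+:5][N-:6]C` three of them stand in a row: C8, which carries an ethyl group; N5, drawn with a positive formal charge and bonded only to C8 and N6; and N6, drawn with a negative formal charge and carrying a methyl group. In `C[C:2]#[CH:4]` the triple bond joins C2, which bears a methyl group, to C4, which bears only a hydrogen. The product `CC[c:8]1[n:5][n:6](C)[c:2](C)[cH:4]1` is a ring of five atoms in which C8 is joined to C4 and N6 is joined to C2. The methyl-bearing carbon of the alkyne therefore ends up next to the methyl-bearing nitrogen, and the ring carbon with the hydrogen ends up next to the carbon with the ethyl group.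

Two bonds form, C8-C4 and N6-C2. The triple bonds drawn for C8-N5 and C4-C2 in the starting materials are drawn as ring bonds of the heterocycle in the product. At the transition state the reacting atoms make up a ring of five atoms.

What is open? How long are the two new bonds at the points of the path that can be inspected? Where in the stretch of bond change does the transition state come? How high is the barrier, and does a second level of theory give another value?

Two conventions are needed. On energies: unless something else is named, an energy here is an electronic energy at B3LYP-D3(BJ)/def2-SVP in the gas phase, and a barrier is counted from the complex of the two partners. On bonding: bond orders are Wiberg bond orders in the IAO basis.

The place to look near the reactant end is the pair of contacts between the ends of the three-atom unit and the two alkyne carbons. 2% into the stretch of the path in which the bonds change, the electronic energy at B3LYP-D3(BJ)/def2-SVP in the gas phase stands at 9.2 kcal/mol above the complex of the two partners; C8-C4 is 2.56 Å long (bond order 0.08), N6-C2 is 2.68 Å long (0.07).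

Next comes the position of the saddle point in that stretch. According to the calculation, the transition state comes at 19% of the stretch of the path in which the bonds change, and judged by how far the bond changes have come, the transition state is early. As for the course of the path, the path has a single stage.

The same two contacts are worth inspecting again just beyond the saddle point, on the product side. 25% into the stretch of the path in which the bonds change, the electronic energy at B3LYP-D3(BJ)/def2-SVP in the gas phase stands at 10.8 kcal/mol above the complex of the two partners; C8-C4 is 2.22 Å long (bond order 0.31), N6-C2 is 2.45 Å long (0.22).

When does each new bond reach the midpoint of its change? In the calculation, C8-C4 is half changed at 44% of the stretch of the path in which the bonds change, and N6-C2 is half changed at 56% of that stretch.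

What remains is the height of the barrier. The path itself shows an 11.4 kcal/mol barrier in electronic energy above the complex of the two partners at B3LYP-D3(BJ)/def2-SVP in the gas phase. A single-point energy on the same geometries yields a 12.9 kcal/mol barrier in electronic energy above the complex of the two partners at ωB97M-V/def2-TZVP//B3LYP-D3(BJ)/def2-SVP in the gas phase.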